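Look at the open chain with me. The forecaster thought at once of a ring closure, with the far carbon of the imine adding to the central carbon of the ketene. Here is the starting material, with labels: `C[C:9](C)=[N:8][C:3](N)=[C:5]=O`. C9 carries two methyl groups and is doubly bonded to N8. N8 is joined to C3, which carries the amino group. C3 is doubly bonded to C5, and C5 is doubly bonded to oxygen. The product is `C[C:9]1(C)[C:5](=O)[C:3](N)=[N:8]1`.

What has to happen on the way? C9-C5 forms, so C9, N8, C3 and C5 make a ring of four atoms. Along the chain the double bonds shift: C9-N8 drops to a single bond, C3-N8 rises to a double bond, and C3-C5 drops to a single bond.

How did the reasoning go from there? The forecaster reasoned that the two methyl groups would leave C9 less accessible as the attacking center. It thought that the amino group on C3 would feed electron density into the chain, so the open form should be stabilized and the barrier should go up. The forecaster argued that the ketene oxygen would draw density away from C5, so C5 should be a good place to attack. Weighing these, the forecaster expected a moderate barrier. It pictured a transition state midway between the open chain and the closed ring. The new carbon-carbon contact should then be longer than a single bond, yet the ring should already be recognizable.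

Now to the calculation, geometry first. How far apart are the two carbons at the saddle point? The calculation gives C9-C5 measuring 2.39 Å at the transition state, and for the closed ring it gives C9-C5 measuring 1.56 Å at the product end of the path. A word on terms before you look at the bonding: bond orders are Wiberg bond orders in the IAO basis and charges are IAO charges, at B3LYP-D3(BJ)/def2-SVP. The saddle point shows a C9-C5 bond order of 0.30 at the transition state, and C9-C5 has covered 28% of the way to its product bond order. What of the chain bonds? The calculation gives a C9-N8 bond order of 1.38, a C3-N8 bond order of 1.45 and a C3-C5 bond order of 1.07. As for the course of the path, along the path the bonds change in one stage. You can also ask about the ketene carbon: the calculation puts a charge of 0.39 e on C5 at the reactant end of the path and a charge of 0.16 e on C5 at the transition state.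

Next the energies, and a convention comes with them: energies are given in electronic energy at ωB97M-V/def2-TZVP//B3LYP-D3(BJ)/def2-SVP in the gas phase, unless something else is named, and a barrier is counted from the minimum at the reactant end of the path. How high is the climb? The calculation gives a barrier of 24.3 kcal/mol in electronic energy above the minimum at the reactant end of the path at ωB97M-V/def2-TZVP//B3LYP-D3(BJ)/def2-SVP in the gas phase. Does the choice of functional matter? You can judge for yourself: on this one geometry the barrier in electronic energy above the minimum at the reactant end of the path in the gas phase comes to 22.0 kcal/mol at B3LYP-D3(BJ)/def2-SVP, 26.9 kcal/mol at M06-2X/def2-TZVP and 24.3 kcal/mol at ωB97M-V/def2-TZVP. For the closure as a whole the calculation gives a reaction energy of -17.5 kcal/mol in electronic energy between the minima at the two ends of the path at ωB97M-V/def2-TZVP//B3LYP-D3(BJ)/def2-SVP in the gas phase.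

That leaves three items to go through. On the barrier: the blind forecast of 27.0 kcal/mol for the barrier in electronic energy above the minimum at the reactant end of the path at ωB97M-V/def2-TZVP//B3LYP-D3(BJ)/def2-SVP in the gas phase came out 2.7 kcal/mol too high. On the distance between the two carbons: the blind forecast of 2.05 Å for C9-C5 at the transition state came out 0.34 Å too short. On the place of the transition state along the path: the blind forecast that the transition state would be central does not hold: this is an early transition state.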